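Start from the reactant as drawn, `[H]/N=[CH:6]/[NH:3]/[C:1](N)=[C:2](\C)N`. C1 and C2 share a double bond. C1 bears an amino group and the nitrogen N3; C2 bears a methyl group and an amino group. N3 carries one hydrogen and is joined to C6, the carbon of an imine group that also holds one hydrogen.

What has to happen to reach the product `[H]/N=[CH:6]/[C@:2](C)(N)/[C:1](N)=[N:3]/[H]`? C2-C6 forms and N3-C6 breaks. In the drawn structures C1-C2 drops to a single bond and N3-C1 rises to a double bond. C2 ends with four different neighbours: the methyl group, the amino group, C1 and C6. The reacting atoms C1, C2, C6 and N3 form a ring of four atoms at the transition state.

What would one expect from the structures alone? The forecaster reasoned that a shift through so tight a ring should overlap poorly, so the barrier should be high. The forecaster pictured C2 as a nucleophilic carbon fed by the neighbouring nitrogen atoms and C6 as the natural electrophile. It reasoned that this polarity should offset some of the cost of the ring, and its guessed barrier was set with that in mind. The new carbon-carbon contact was expected to build up while the old carbon-nitrogen link would lengthen only afterwards. The forecaster thought the product would not lie much below the reactant, so the saddle point should stay central on the coordinate. It also expected two stages, the making of the new bond and then a separate phase of cleavage.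

Some conventions come next. For the energies, the level is B3LYP-D3(BJ)/def2-SVP in the gas phase and the energies are given in electronic energy, unless something else is named; a barrier is counted from the minimum at the reactant end of the path. For the bonds, bond orders are Wiberg bond orders in the IAO basis and charges are IAO charges.

Where do the two changing bonds stand at the top of the path? The thing to look at is the C2-C6 distance beside the N3-C6 distance: 46% into the stretch of the path in which the bonds change, the electronic energy at B3LYP-D3(BJ)/def2-SVP in the gas phase stands at 53.6 kcal/mol above the minimum at the reactant end of the path; C2-C6 is 1.98 Å long (bond order 0.45), N3-C6 is 1.50 Å long (0.87).

Where is the saddle point on the coordinate? The blind forecast that the transition state would be central does not hold: judged by how far the bond changes have come, the transition state is early.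

How high is the climb? The path's own top corresponds to a barrier of 53.6 kcal/mol in electronic energy above the minimum at the reactant end of the path at B3LYP-D3(BJ)/def2-SVP in the gas phase. A single-point energy on the same geometries yields a barrier of 53.5 kcal/mol in electronic energy above the minimum at the reactant end of the path at ωB97M-V/def2-TZVP//B3LYP-D3(BJ)/def2-SVP in the gas phase. On the height, the blind forecast of 40.0 kcal/mol for the barrier in electronic energy above the minimum at the reactant end of the path at B3LYP-D3(BJ)/def2-SVP in the gas phase was 13.6 kcal/mol too low.

What does the molecule look like beyond the top? The link from N3 to C6 is now the one to watch: 74% into the stretch of the path in which the bonds change, the electronic energy at B3LYP-D3(BJ)/def2-SVP in the gas phase stands at 36.6 kcal/mol above the minimum at the reactant end of the path; C2-C6 is 1.63 Å long (bond order 0.86), N3-C6 is 1.80 Å long (0.42).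

Do the two bonds change one after the other? As to the sequence, the blind forecast that C2-C6 would change before N3-C6 along the path holds: along the path C2-C6 changes before N3-C6.

Does the path pause anywhere between the two events? Regarding its shape, the forecast that the path would run in two stages does not hold: the path runs in one stage.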